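The cyclopropyl member: `C/[C:2](=[CH:5]/[CH:9]=[N:3]/C1CC1)[O:6][SiH:4](C)C>>C[C:2](/[CH:5]=[CH:9]\[N:3](C1CC1)[SiH:4](C)C)=[O:6]`. The ethyl member: `CC/[N:3]=[CH:9]/[CH:5]=[C:2](/C)[O:6][SiH:4](C)C>>CC[N:3](/[CH:9]=[CH:5]\[C:2](C)=[O:6])[SiH:4](C)C`. As drawn, from left to right, either reaction is a 1,5-shift of a silyl group from oxygen to nitrogen.

Single change between the two: the group on N3 is a cyclopropyl ring in the cyclopropyl member and an ethyl group in the ethyl member. The ring has three carbons and is attached through one of them; the ethyl group is a two-carbon chain. The rest of the drawing is identical. Each reactant is an open chain running from O6 through C2, C5 and C9 to N3, an imine nitrogen. C2 also carries a methyl group, and C5 and C9 carry one hydrogen each. O6 holds the silyl group, whose silicon, Si4, has two methyl groups and a hydrogen. Same bond changes in both reactions: N3-Si4 forms and O6-Si4 breaks. Along the chain, C2-O6 rises to a double bond, and so does C9-C5. C5-C2 drops to a single bond, and so does N3-C9. The changed group sits directly on N3, an atom that gains a bond, and none of its own bonds change. Each product is an open-chain methyl ketone. Its nitrogen, N3, carries the silyl group, the changed group and C9.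

Every barrier below is an electronic energy in the gas phase; which barrier is the lower is said only for gaps over 1.0 kcal/mol; each structure is the one optimised at B3LYP-D3(BJ)/def2-SVP, whatever the level of its energy; both members' barriers are counted from the reactant at its lowest located minimum. At M06-2X/def2-TZVP one finds a barrier of 6.7 kcal/mol for the cyclopropyl member and of 3.3 kcal/mol for the ethyl member: the two lie 3.4 kcal/mol apart, and the ethyl member has the lower barrier. For the cyclopropyl member the barrier at ωB97M-V/def2-TZVP is 4.9 kcal/mol, for the ethyl member it is 2.5 kcal/mol; between the two lies a gap of 2.4 kcal/mol, the ethyl member being the lower. Between M06-2X/def2-TZVP and ωB97M-V/def2-TZVP the two barriers move by -1.8 kcal/mol (the cyclopropyl member) and -0.8 kcal/mol (the ethyl member); with its sign, as the ethyl member's barrier less the cyclopropyl member's, the gap reads -3.4 kcal/mol and then -2.4 kcal/mol: a move of 1.0 kcal/mol. Among 72 counted pairs that 62 reactions of the class form, a gap moves by 0.4 kcal/mol in the median where a barrier moves by 1.3 kcal/mol (sizes alone), and by 0.7 kcal/mol or less in eight pairs of ten; among the 51 pairs with a called gap at M06-2X/def2-TZVP the order is the same at ωB97M-V/def2-TZVP for 50, the other way round for none and too close to call for 1; the count holds this pair too. Should a further pair of this class come up, the gap at M06-2X/def2-TZVP stands for the gap at ωB97M-V/def2-TZVP, give or take 0.7 kcal/mol in eight cases of ten; the barriers themselves move at least twice as far: 1.3 kcal/mol in the median against 0.4 kcal/mol; the 0.7 kcal/mol comes from the spread of the gaps' moves and holds nothing of the error of either level. Here the gap moves by 1.0 kcal/mol and so lies beyond the 0.7 kcal/mol that eight of ten keep; and the order stands: the lower barrier is the ethyl member's at M06-2X/def2-TZVP and at ωB97M-V/def2-TZVP.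

How often such an estimate holds was counted on some computed cases of the class; for further cases it may hold less often.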